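`C[Si](C)(C)[N:1]=[N+:7]=[N-:2].C/[CH:3]=[CH:6]\[N+](=O)[O-]`

I start with what has to be made: N1-C6 and N2-C3 are the two new bonds in `C[Si](C)(C)[N:1]=[N+:7]=[N-:2].C/[CH:3]=[CH:6]\[N+](=O)[O-]>>C[Si](C)(C)[N:1]1[N:7]=[N:2][C@H:3](C)[C@@H:6]1[N+](=O)[O-]`. As drawn, from left to right, this step is a 1,3-dipolar cycloaddition of an azide to an alkene. No bond breaks in the drawing. N1-N7 drops to a single bond. C6-C3 drops to a single bond. N7-N2 is drawn double on both sides.

Now I place the groups. The azide chain runs N1, N7, N2. N1 carries the trimethylsilyl group. N7 is the middle atom and carries the formal plus charge. N2 is the other end and carries the formal minus charge. In the alkene, C3 carries the methyl group and C6 carries the nitro group. So the silylated end N1 must bond to the nitro-bearing carbon C6, and N2 must bond to the methyl-bearing carbon C3. N7 gains no new partner; it stays between N1 and N2. The drawn product has a ring of five atoms: N1, N7, N2, C3 and C6. The nitrogen of the nitro group is no part of that ring. Silicon stays on N1 in the product. C3 and C6 are stereocentres.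

That settles the drawing. Now I walk the path from the reactant end. I fix my terms. Unless the sentence names something else, read every energy as electronic energy at B3LYP-D3(BJ)/def2-SVP in the gas phase and every barrier as measured from the complex of the two partners. The bond orders are of Wiberg's kind, in the IAO basis.

The pairs to watch are N1 with C6 and N2 with C3. 3% of the way along the stretch of the path in which the bonds change, the electronic energy at B3LYP-D3(BJ)/def2-SVP in the gas phase lies 9.5 kcal/mol above the complex of the two partners; N1-C6 measures 2.51 Å (bond order 0.05), N2-C3 measures 2.52 Å (0.06).

Where does the transition state lie? The transition state comes at 50% of the stretch of the path in which the bonds change. How high does it stand? The climb comes to a 24.1 kcal/mol barrier at B3LYP-D3(BJ)/def2-SVP in the gas phase, in electronic energy, above the complex of the two partners. Beside it stands a 27.0 kcal/mol barrier at ωB97M-V/def2-TZVP//B3LYP-D3(BJ)/def2-SVP in the gas phase, in electronic energy, above the complex of the two partners. And by the bond orders, where on the way does it stand? Early or late is judged here by the bond orders: on average the two forming bonds have come 42% of their way at the transition state (early under 40%, late over 60%), which makes it central; the place on the way, in per cent of the stretch, is a second measure. Along the path the bonds change in one stage.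

I keep walking toward the product end. What do N1-C6 and N2-C3 look like there? 96% of the way along the stretch of the path in which the bonds change, the electronic energy at B3LYP-D3(BJ)/def2-SVP in the gas phase lies 3.4 kcal/mol below the complex of the two partners; N1-C6 measures 1.55 Å (bond order 0.94), N2-C3 measures 1.53 Å (0.95). The point at 96% of that stretch is not the path's end: its energy stands 12.2 kcal/mol above the minimum at the product end of the path. The step carries a -15.6 kcal/mol reaction energy at B3LYP-D3(BJ)/def2-SVP in the gas phase, in electronic energy, between the minima at the two ends of the path. This step's reaction energy is better taken from ωB97M-V/def2-TZVP, which on the same geometries gives -23.2 kcal/mol.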